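Which bonds have to be made and which broken, between which labelled atoms, when `c1ccc(-[c:3]2nc[cH:7][n:9][n:6]2)cc1.FC(F)(F)[C:4]#[CH:1]>>FC(F)(F)[c:4]1[c:3](-c2ccccc2)nc[cH:7][cH:1]1.[N:9]#[N:6]` is read from left to right? C3-C4 and C7-C1 have to be made; C3-N6 and N9-C7 have to be broken. As drawn, from left to right, this step is a Diels-Alder reaction of a triazine or pyridazine with an alkyne in which dinitrogen leaves in the same kinetic step. From the saddle point the path followed at this level leads down to the aromatic ring and dinitrogen and passes the bicyclic adduct's geometry without stopping at a minimum.

The left side holds two molecules. One is `c1ccc(-[c:3]2nc[cH:7][n:9][n:6]2)cc1`, a six-membered ring of three carbons and three nitrogens with a phenyl group on one carbon. That carbon is C3, which is bonded to N6 and to an unlabelled ring nitrogen. N6 is bonded to N9, and N9 to C7. C7 carries one hydrogen and is bonded to a further ring carbon, also with one hydrogen, and that carbon is bonded to the unlabelled nitrogen. The other molecule is `[CH:1]#[C:4]C(F)(F)F`, with C4 and C1 joined by a triple bond; C4 bears the trifluoromethyl group and C1 carries one hydrogen.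

The right side also holds two molecules. One is `FC(F)(F)[c:4]1[cH:1][cH:7]cn[c:3]1-c1ccccc1`, a six-membered ring of five carbons and one nitrogen. Its ring atoms run C3, C4, C1, C7, then the unlabelled carbon and the unlabelled nitrogen. The phenyl group on C3 and the trifluoromethyl group on C4 stand on adjacent ring atoms, and C1 and C7 each carry one hydrogen. The other is `[N:9]#[N:6]`, dinitrogen, whose atoms are N6 and N9, joined by a triple bond.

By reaction energy is meant the difference between the separate, relaxed molecules of the two sides; one set of geometries, optimised at B3LYP-D3(BJ)/def2-SVP, serves both levels; electronic energies in the gas phase are used throughout. From M06-2X/def2-TZVP to ωB97M-V/def2-TZVP this step's reaction energy goes from -101.2 kcal/mol to -102.2 kcal/mol; that is a shift of -1.0 kcal/mol. Within the class, over 156 counted steps, the median shift is -1.3 kcal/mol, with eight of ten between -2.0 kcal/mol and -0.8 kcal/mol; among those counted, this step lies inside that span. For a further step of this class, the class's rule gives its reaction energy at ωB97M-V/def2-TZVP as the one at M06-2X/def2-TZVP less 1.3 kcal/mol, allowing 0.7 kcal/mol, as far as that span reaches from the median; such a margin covers the move from one level to the other and says nothing of the error left at the second. Applied to this step, the rule turns -101.2 kcal/mol into -102.5 kcal/mol (less 1.3 kcal/mol); the value computed at ωB97M-V/def2-TZVP is -102.2 kcal/mol, a gap of 0.3 kcal/mol, inside the margin.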